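Look at the groups on the reacting atoms in the reaction as drawn: `N#CC[N:8]=[N+:7]=[N-:5].COC[CH:2]=[CH2:1]>>COC[C@H:2]1[N:8](CC#N)[N:7]=[N:5][CH2:1]1`.

As drawn, from left to right, this step is a 1,3-dipolar cycloaddition of an azide to an alkene.

What do you have on the left? One molecule, `N#CC[N:8]=[N+:7]=[N-:5]`, is cyanomethyl azide. Its chain of nitrogens runs N8, N7, N5, joined by double bonds as drawn, with a formal plus charge on N7 and a formal minus charge on N5. N8 carries a methylene group, and that methylene carries the cyano group. The other molecule, `[CH2:1]=[CH:2]COC`, is allyl methyl ether. Its double bond joins C1, a terminal methylene, to C2, which bears one hydrogen and a methoxymethyl group.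

And on the right? There stands a single molecule, `COC[C@@H:2]1[CH2:1][N:5]=[N:7][N:8]1CC#N`, a triazoline with a ring of five atoms: N8, N7, N5, C1 and C2. Which bonds are new? N8-C2 forms, and N5-C1 forms. Which are gone? No atom pair comes apart outright: C2-C1 drops to a single bond, and N8-N7 drops to a single bond. The formal charges on N7 and N5 are gone, and these two atoms share the ring's one double bond. N8 is now bonded to three atoms, and C2 is a stereocentre.

The geometries come from B3LYP-D3(BJ)/def2-SVP and stay the same at both levels; reaction energies are differences between the separate, relaxed molecules of the two sides; electronic energies in the gas phase are used throughout.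

At B3LYP/def2-SVP this step's reaction energy is -27.4 kcal/mol; at B3LYP-D3(BJ)/def2-SVP it is -35.4 kcal/mol: the reaction energy shifts by -8.0 kcal/mol.

Over 636 counted steps of this class, the median shift is -7.5 kcal/mol, with eight of ten between -9.2 kcal/mol and -6.0 kcal/mol; this step is among those counted and lies inside that span.

Given a further step of the class, the reaction energy at B3LYP-D3(BJ)/def2-SVP is estimated as the one at B3LYP/def2-SVP less 7.5 kcal/mol, allowing 1.7 kcal/mol, as far as that span reaches from the median; what the margin covers is the shift's spread among the counted steps, not the error of either level.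

On this step: -27.4 kcal/mol less 7.5 kcal/mol gives -34.9 kcal/mol, where B3LYP-D3(BJ)/def2-SVP gives -35.4 kcal/mol; the difference, 0.5 kcal/mol, is inside the margin.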